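On seeing the two structures, the forecaster thought of a double hydrogen transfer running through a ring. It reasoned that one molecule would hand over two hydrogens while the other would take them up. What has to be settled before anything else is who is who: partner A is `C[CH:8]([NH2:6])O`, which bears H8, H6, N6 and C8, and partner B is `[H]/[N:7]=[N:2]\[H]`, which bears N2 and N7.

What can be read from the drawings alone? C8 carries a methyl group, a hydroxyl group, the amino nitrogen N6 and the hydrogen H8. N6 carries H6. On the other molecule N2 and N7 are joined by a double bond. C8-H8 breaks and N6-H6 breaks. H8-N2 forms and H6-N7 forms. C8-N6 rises to a double bond, and N2-N7 drops to a single bond. The reacting atoms H8, N2, N7, H6, N6 and C8 close a ring of six atoms at the transition state.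

How high should the climb be? The forecaster reasoned that two bonds breaking and two forming in a single motion should cost something, since a carbon-hydrogen bond is among them. It expected the hydroxyl oxygen to ease the loss of H8, and it expected the reaction to release energy. The forecaster concluded that the barrier would be neither small nor prohibitive.

How stretched should the two breaking bonds be? The forecaster held that carbon would be the less willing giver of hydrogen. It therefore expected the carbon-hydrogen bond to be stretched further than the nitrogen-hydrogen bond at the saddle point.

Where along the path should the saddle point lie? The forecaster argued that the driving force and the help from oxygen should keep it from being late, and it guessed a central one.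

Now the calculation. The geometry is the thing to ask about at the start, and the saddle point shows 1.19 Å for H8-N2 and 1.50 Å for H6-N7 and 1.45 Å for C8-H8 and 1.14 Å for N6-H6 at the transition state. From which values do the two breaking bonds set out? The calculation gives a C8-H8 distance of 1.11 Å at the reactant end of the path and an N6-H6 distance of 1.02 Å. Is this a true saddle point for hydrogen motion? The calculation finds a single imaginary frequency of 1108i cm-1, and within that mode C8-H8 makes up 41% of the stretching of the four forming and breaking bonds in the imaginary mode.

Distances say only so much, and a second yardstick needs a definition: by bond order is meant the Wiberg bond order in the IAO basis, by charge the IAO charge, at B3LYP-D3(BJ)/def2-SVP. On that yardstick C8-H8 stands at 64% of its change in bond order at the transition state, while N6-H6 stands at 31% of its change in bond order. For the pair of new bonds, the bond order of H6-N7 at the transition state, 0.28, is smaller than that of H8-N2, 0.59. Averaged over the ring, the four forming and breaking bonds have made 47% of their change in bond order on average at the transition state. As for the course of the whole event, along the path the bonds change in one stage.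

An energy needs a convention before it means anything: what follows is electronic energy at ωB97M-V/def2-TZVP on geometries from B3LYP-D3(BJ)/def2-SVP in the gas phase wherever nothing else is named, with each barrier counted from the separated molecules. The calculation gives a 34.2 kcal/mol barrier in electronic energy above the separated molecules at ωB97M-V/def2-TZVP//B3LYP-D3(BJ)/def2-SVP in the gas phase. For the balance between the two sides it gives a reaction energy of -20.9 kcal/mol in electronic energy between the separate, relaxed molecules of the two sides at ωB97M-V/def2-TZVP//B3LYP-D3(BJ)/def2-SVP in the gas phase.

What became of each guess? On the height of the climb, the blind forecast of 27.0 kcal/mol for the barrier in electronic energy above the separated molecules at ωB97M-V/def2-TZVP//B3LYP-D3(BJ)/def2-SVP in the gas phase came out 7.2 kcal/mol too low. On the bond from carbon to hydrogen, the blind forecast of 1.35 Å for C8-H8 at the transition state came out 0.10 Å too short, which counts as a hit. On the bond from nitrogen to hydrogen, the forecast of 1.25 Å for N6-H6 came out 0.11 Å too long, which counts as a hit. On the place of the saddle point along the path, the blind forecast that the transition state would be central holds: this is a central transition state.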